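Which groups sit on or next to the reacting atoms? Read them off the drawing: `N#C[C@@H:2]1[C:1](=O)[CH:3]=[C:8]1c1ccoc1>>N#C/[CH:2]=[C:8](\c1ccoc1)[CH:3]=[C:1]=O`. On the left, C2 carries a cyano group and one hydrogen, C8 a furan ring, C3 one hydrogen, and C1 a carbonyl oxygen. As drawn, from left to right, this step is an electrocyclic ring opening of a cyclobutenone to a vinylketene.

The molecule on the left is a cyclobutenone, a four-membered ring of carbon atoms with a ketone and one ring double bond. Inside that ring, C1 is bonded to C2 and C3, C2 to C8, and C3-C8 is the double bond. C2 is the saturated ring carbon and a drawn stereocentre. What is gone on the right? C1-C2 breaks, and the ring is open. Are any atoms newly joined? None are. What you see on the right is an open chain running from C2 through C8 and C3 to C1, the vinylketene. C1-C3 rises to a double bond, which gives C1 two double bonds, one to oxygen and one to C3: that is the ketene end. C3-C8 drops to a single bond. C8-C2 rises to a double bond, drawn with a defined geometry, and C2, now an alkene carbon bearing the cyano group, is a stereocentre no longer.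

The geometries come from B3LYP-D3(BJ)/def2-SVP and stay the same at both levels; reaction energies are differences between the minima at the two ends of the path; the comparison is of electronic energies in the gas phase. At B3LYP-D3(BJ)/def2-SVP this step's reaction energy is -4.1 kcal/mol; at B3LYP-D3(BJ)/def2-TZVP it is -5.7 kcal/mol: the reaction energy shifts by -1.6 kcal/mol. Over 127 counted steps of this class, the same change of level shifts the reaction energy by -1.7 kcal/mol in the median, by -2.2 kcal/mol to -1.0 kcal/mol in eight of ten; this step, one of those counted, lies inside that span. On a further step of the class, its reaction energy at B3LYP-D3(BJ)/def2-SVP less 1.7 kcal/mol stands for the one at B3LYP-D3(BJ)/def2-TZVP, give or take 0.7 kcal/mol, as far as that span reaches from the median; such a margin covers the move from one level to the other and says nothing of the error left at the second. Applied to this step, the rule turns -4.1 kcal/mol into -5.8 kcal/mol (less 1.7 kcal/mol), where B3LYP-D3(BJ)/def2-TZVP gives -5.7 kcal/mol; 0.1 kcal/mol apart, inside the margin.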